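What can be read off the drawing before any number is asked for? The reactant `C[C@:4](c1ccccc1)([CH2:9][CH:7]=[CH2:6])[CH:5]=[CH2:2]` has a carbon C4 that carries four carbon groups: a methyl group, a phenyl ring, a vinyl group made of C5 and C2, and an allyl group made of C9, C7 and C6. The product is `C/[C:4](c1ccccc1)=[CH:5]\[CH2:2][CH2:6][CH:7]=[CH2:9]`. C6-C2 forms between the two alkene ends. C9-C4 breaks at the carbon with four carbon groups. C7-C9 rises to a double bond and C4-C5 rises to a double bond. C6-C7 drops to a single bond and C5-C2 drops to a single bond. The six reacting atoms make a ring of six in the transition state, and its shape is a chair. In the product the phenyl ring sits on one end of the new double bond C4-C5.

What would one guess from this alone? The forecaster reasoned that phenyl and methyl on C4 should steady the partial-bond character growing there. It expected the barrier to be pulled below that of an unsubstituted diene of this kind. The forecaster argued that the same groups should let C9-C4 stretch before C6-C2 is made. It expected energy to be released, and it reasoned that this should put the transition state on the reactant side, so that it would be early. The forecaster pictured a single pericyclic event, so that the path would run in one stage.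

Two conventions have to be fixed before any figure means anything. On energies: unless something else is named, an energy here is an electronic energy at B3LYP-D3(BJ)/def2-SVP in the gas phase, and a barrier is counted from the minimum at the reactant end of the path. On bonds: bond orders are Wiberg bond orders in the IAO basis.

Where do the two sigma bonds stand at the start of the stretch in which bonds change, and what has been paid by then? The calculation gives a clear mark: at 2% of the stretch of the path in which the bonds change the electronic energy at B3LYP-D3(BJ)/def2-SVP in the gas phase is 10.0 kcal/mol above the minimum at the reactant end of the path, with C6-C2 at 2.68 Å (bond order 0.04), C9-C4 at 1.63 Å (0.90).

The next thing to know is the top of the path. How high is it? The calculation gives a barrier of 28.4 kcal/mol in electronic energy above the minimum at the reactant end of the path at B3LYP-D3(BJ)/def2-SVP in the gas phase. On the same geometries a second method gives a barrier of 36.1 kcal/mol in electronic energy above the minimum at the reactant end of the path at ωB97M-V/def2-TZVP//B3LYP-D3(BJ)/def2-SVP in the gas phase. On the height, the blind forecast of 29.0 kcal/mol for the barrier in electronic energy above the minimum at the reactant end of the path at B3LYP-D3(BJ)/def2-SVP in the gas phase came out 0.6 kcal/mol too high, which counts as a hit.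

Where along the stretch does that top lie? By the calculation, the transition state comes at 51% of the stretch of the path in which the bonds change. On its place, the blind forecast that the transition state would be early does not hold: judged by how far the bond changes have come, the transition state is central.

Now look beyond the top, again at the same two distances and their bond orders. The calculation finds that at 76% of the stretch of the path in which the bonds change the electronic energy at B3LYP-D3(BJ)/def2-SVP in the gas phase is 20.2 kcal/mol above the minimum at the reactant end of the path, with C6-C2 at 1.91 Å (bond order 0.74), C9-C4 at 2.39 Å (0.15).

Do the two sigma bonds change one by one? A sceptic wants the midpoint of each. The calculation finds that C9-C4 reaches half of its change at 47% of the stretch of the path in which the bonds change, and that C6-C2 reaches half of its change at 58% of that stretch. On the sequence, the blind forecast that C9-C4 would change before C6-C2 along the path has the numbers leaning in its favour: they put C9-C4 ahead, though not by enough on every measure for a firm call.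

One question is left: does anything interrupt the way from reactant to product? On the course of the path, the forecast that the path would run in one stage holds: the path runs in one stage.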